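At the reactant end of the path, before any bond has started to change, two partners are present and no new bond joins them. The reaction as drawn is `C/[N+:3]([CH2-:1])=[CH:2]/C#N.COC[C:5]#[CH:7]>>COC[C:5]1=[CH:7][CH2:1][N:3](C)[C@@H:2]1C#N`.

As drawn, from left to right, this step is a 1,3-dipolar cycloaddition of an azomethine ylide to an alkyne.

The ylide `C/[N+:3]([CH2-:1])=[CH:2]/C#N` holds its reacting atoms in a chain of three: C1, N3 and C2. C1 is a methylene end with two hydrogens and the formal negative charge. N3 bears the formal positive charge and a methyl group, and its double bond runs to C2. C2 has one hydrogen and a cyano group, so the two carbon ends of the chain differ: one carries only hydrogens, the other carries the cyano group. The alkyne `COC[C:5]#[CH:7]` contributes two atoms. C7 is the terminal carbon and bears one hydrogen. C5 is the internal carbon and bears a methoxymethyl group, a methylene linked through oxygen to a methyl. That ether oxygen stands apart from the bonds that change.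

Reading across the arrow, C2-C5 forms, and this joins the cyano-bearing end of the ylide to the substituted alkyne carbon. C1-C7 forms as well, and this joins the methylene end of the ylide to the terminal alkyne carbon. C5-C7, a triple bond in the alkyne, stands as a double bond in the product, with the methoxymethyl group still on C5 and the hydrogen still on C7, and C2-N3, a double bond in the ylide, becomes a single bond. No atom or group leaves either partner.

The product `COC[C:5]1=[CH:7][CH2:1][N:3](C)[C@@H:2]1C#N` is a five-membered ring holding one nitrogen and one carbon-carbon double bond. Going round it from N3, the atoms are C2, C5, C7 and C1, and C1 is bonded back to N3. The formal charges of the ylide are gone, and N3 is a neutral amine nitrogen bearing its methyl group. C2 is a stereocentre with a hydrogen, the cyano group, N3 and C5 around it, drawn in a single configuration. C1 is a ring methylene. The cyano group on C2 and the methoxymethyl group on C5 stand on neighbouring ring atoms.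

A bond's progress is the share made of its change in Wiberg bond order from end to end of the path; the energies, electronic, in the gas phase, at B3LYP-D3(BJ)/def2-SVP, count from the complex of the two partners. This step's barrier is 5.5 kcal/mol and its reaction energy -67.6 kcal/mol. The saddle point in numbers: C2-C5 2.57 Å (bond order 0.18) and C1-C7 2.32 Å (bond order 0.27). There the two forming bonds have come 21% of their way on the mean; in its class, 123 steps computed alike, the median is 21% and eight of ten lie between 15% and 23%: this step lies inside that span. Cut in two at their median reaction energy, -67.2 kcal/mol, these steps part so: the more downhill half has its saddle points at a median of 19%, the other half at 22%: in this class the bonds have come less far at the saddle points of the more downhill steps; this step is of the more downhill half. Three classes computed alike, in the order of their median reaction energies, each with that median and with the median of how far the bonds have come at its saddle points: this step's own class, 123 steps: -67.2 kcal/mol, 21%; 162 steps of the kind a [3,3]-sigmatropic rearrangement of an allylic cyanate or thiocyanate to an isocyanate or isothiocyanate: -29.8 kcal/mol, 38%; 42 steps of the kind a Chugaev elimination: +2.6 kcal/mol, 45%. Within 6 points of the median of this step's class: there lie eight of ten or more of its steps, and so much a next step of the class has to allow for; less far the more downhill that next step is.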